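Student: In `C[C:5](=O)/[C:8](N)=[CH:2]\[C:1](N)=O>>C[C:5](=O)[C:1](N)=O.N[C:8]#[CH:2]`, C1-C5 has to be made while C1-C2 and C5-C8 have to be broken: what kind of step is this, and what barrier does it carry?

Tutor: A class here gathers steps in which the same bonds change; in this step a carbon-carbon bond forms, two carbon-carbon bonds break and a carbon-carbon double bond becomes a triple bond; its fellow members are steps that start from one molecule, from a public data set, recomputed here. The sorting looks at the changing bonds and at which of them share an atom, at nothing beyond in the molecule; the members hold up to 10 non-hydrogen atoms.

Take the bonds by their labels. C1-C5 forms, C1-C2 breaks, C5-C8 breaks, and C8-C2, drawn as a double bond, becomes a triple bond. The reactant is one open-chain molecule. C8 bears an amino group and the acetyl group, whose carbonyl carbon is C5, with its methyl group and its oxygen. C2 bears one hydrogen and the primary amide group, whose carbonyl carbon is C1, with its oxygen and its amino group. As drawn, C5 and C1 stand on the same side of the C8-C2 double bond. In the reactant these two carbons are unbonded, with C2 and C8 between them along the chain. At the saddle point the reacting atoms C1, C2, C8 and C5 form a ring of four atoms. The step gives two molecules. The new C1-C5 bond joins the two carbonyl carbons in pyruvamide: C5 now bears C1, and C1 now bears C5. The other product is ethynamine, with the new triple bond between C8, which bears the amino group, and C2, which bears the hydrogen.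

Both barriers count from the minimum at the reactant end of the path, at B3LYP-D3(BJ)/def2-SVP in the gas phase, with geometries and harmonic frequencies of that level; in this class one molecule passes through the saddle point. No vibration is ever at rest; what all of them keep at absolute zero is the zero-point energy, and its change enters the barrier. This step's barrier: 98.6 kcal/mol in electronic energy, 95.5 kcal/mol with zero-point energy; the correction is -3.1 kcal/mol. -3.4 kcal/mol is the median correction over 52 of the class's steps, and -3.9 kcal/mol to -2.8 kcal/mol holds four in five of them; the step told here lies inside that range. A margin of 0.6 kcal/mol around the electronic barrier less 3.4 kcal/mol took in at least four in five of these steps: keep it for a further step. Checked on this step itself: 95.2 kcal/mol from the rule, 95.5 kcal/mol from the calculation, a distance of 0.3 kcal/mol, inside the margin.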